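`C[C:8]#[C:5]C.Fc1c(F)c(F)c([S:9][OH:4])c(F)c1F>>C/[CH:8]=[C:5](\C)[S@:9](c1c(F)c(F)c(F)c(F)c1F)=[O:4]`

`C[C:8]#[C:5]C.Fc1ccccc1[S:9][OH:4]>>C/[CH:8]=[C:5](\C)[S@@:9](c1ccccc1F)=[O:4]`

The two reactions drawn here belong to one class: read from left to right, each is a syn addition of a sulfenic acid to an alkyne over five centres, giving the vinyl sulfoxide.

The single change between the two structures is the aryl ring on S9. In the pentafluorophenyl member, every ring carbon other than the one bonded to S9 carries a fluorine atom, five in all. In the 2-fluorophenyl member, one fluorine atom stands on a ring carbon next to the one bonded to S9, and the other four positions carry hydrogen. Both members share the alkyne partner, in which C5 and C8 are joined by a triple bond and each bears one methyl group. The second partner in each reaction is a sulfenic acid, with S9 bonded to the aryl ring and to O4, and O4 bonded to H4. Two bonds form and one breaks, alike in both members: C8-H4 forms, C5-S9 forms, and O4-H4 breaks. The C8-C5 triple bond of the alkyne is drawn as a double bond in the product, and so is the S9-O4 single bond of the sulfenic acid. S9, the atom that carries the changed ring, gains a bond in the reaction, and the ring's own carbons take part in no bond that forms or breaks. Each product is a vinyl sulfoxide: C5 carries a methyl group and S9, C8 carries a methyl group and the former H4, and S9 keeps O4 as the sulfoxide oxygen. H4 and S9 are drawn cis across the C8-C5 double bond.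

Both kinds of energy rest on the geometries computed at B3LYP-D3(BJ)/def2-SVP, and the harmonic frequencies are computed there too; no lower barrier is named where the two lie within 1.0 kcal/mol; the two barriers have the same kind of zero: the separated molecules; the numbers compared are barriers at B3LYP-D3(BJ)/def2-SVP in the gas phase; a zero-point-corrected energy holds the electronic energy and the zero-point energy of the harmonic vibrations.

In electronic energy one finds a barrier of 12.9 kcal/mol for the pentafluorophenyl member and of 9.5 kcal/mol for the 2-fluorophenyl member: the two lie 3.4 kcal/mol apart, and the 2-fluorophenyl member has the lower barrier.

In the zero-point-corrected energy the calculation gives 11.2 kcal/mol for the pentafluorophenyl member and 8.0 kcal/mol for the 2-fluorophenyl member; the gap is 3.2 kcal/mol, and the lower barrier is the 2-fluorophenyl member's.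

With the change of the kind of energy the pentafluorophenyl member's barrier moves by -1.7 kcal/mol and the 2-fluorophenyl member's by -1.5 kcal/mol; the gap between the two, counted as the 2-fluorophenyl member's barrier less the pentafluorophenyl member's, changes from -3.4 kcal/mol to -3.2 kcal/mol, by 0.2 kcal/mol.

For the 208 pairs counted in this class, which 166 reactions make up, the same change of the kind of energy moves a barrier by 1.3 kcal/mol in the median and a pair's gap by 0.2 kcal/mol, sizes without sign; eight of ten gaps move by 0.4 kcal/mol or less; counted over the 96 pairs whose gap is called in electronic energy: the same order in the zero-point-corrected energy in 91, the other order in none, too close to call in 5; this pair is among those counted.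

Where a further pair of the class comes in, take the gap in electronic energy as the estimate of the gap in the zero-point-corrected energy, usually to within 0.4 kcal/mol; against a gap's 0.2 kcal/mol, a barrier's own median move is 1.3 kcal/mol: twice as much or more; these numbers leave aside how near the harmonic treatment comes to the truth.

This pair's own move of the gap, 0.2 kcal/mol, lies within the 0.4 kcal/mol that covers eight cases of ten; the order of the two holds, with the 2-fluorophenyl member the lower in electronic energy as in the zero-point-corrected energy.

How often such an estimate holds was counted on some computed cases of the class; for further cases it may hold less often.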